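Bonds to make and break in `O=[N+]([O-])/[CH:8]=[CH:9]/[CH:6]=[CH2:3].O=C(C(F)(F)F)[C:4]1=[CH:1]CCC1>>O=C(C(F)(F)F)[C@@:4]12CCC[C@@H:1]1[CH2:3][CH:6]=[CH:9][C@H:8]2[N+](=O)[O-]`: C3-C1 forms and C8-C4 forms. As drawn, no bond breaks; C3-C6, C9-C8 and C1-C4 each drop to a single bond, and C6-C9 rises to a double bond. C3 is the methylene end of the open chain, and C8, at its other end, carries the nitro group. C4 carries the carbonyl group with its trifluoromethyl group, and C1 is the other alkene carbon of the five-membered ring. Reading around the product, C1, C3, C6, C9, C8 and C4 make up a new six-membered ring, fused to the five-membered one at C1-C4.

As drawn, from left to right, this step is a Diels-Alder reaction. The group on the reacting carbon of the ring sits under the diene's two inner atoms, and the ring that holds the reacting double bond points away from them.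

At the saddle point the reacting atoms form a ring of six atoms. That saddle point and the minima on both sides were optimised at B3LYP-D3(BJ)/def2-SVP, and every other level in these notes is a single point on those geometries. How high is the barrier at the geometry's own level? What does each of the other levels do to that number? And where does the reaction energy land at each of them?

The setting, unless another is named: electronic energy, B3LYP-D3(BJ)/def2-SVP, the gas phase, with a barrier measured from the separated molecules.

Shifts come next, one level at a time. For a change of basis set alone, with B3LYP-D3(BJ)/def2-SVP as the reference, B3LYP-D3(BJ)/6-31G(d)//B3LYP-D3(BJ)/def2-SVP moves the barrier, counted from the separated molecules, by no more than 0.3 kcal/mol, in electronic energy in the gas phase: the two values count as about the same. Keeping that basis set for the next level, with B3LYP-D3(BJ)/def2-SVP as the reference, B3LYP/6-31G(d)//B3LYP-D3(BJ)/def2-SVP gives a barrier, counted from the separated molecules, that is 14.0 kcal/mol higher, in electronic energy in the gas phase. For a different functional and a different basis set, with B3LYP-D3(BJ)/def2-SVP as the reference, ωB97X-D/def2-TZVP//B3LYP-D3(BJ)/def2-SVP gives a barrier, counted from the separated molecules, that is 9.9 kcal/mol higher, in electronic energy in the gas phase.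

Now the barriers themselves, in the same sequence. The geometry's own level gives a barrier that comes to 7.0 kcal/mol in electronic energy above the separated molecules at B3LYP-D3(BJ)/def2-SVP in the gas phase. The change of basis set brings a barrier that comes to 7.3 kcal/mol in electronic energy above the separated molecules at B3LYP-D3(BJ)/6-31G(d)//B3LYP-D3(BJ)/def2-SVP in the gas phase. The next single point yields a barrier that comes to 21.0 kcal/mol in electronic energy above the separated molecules at B3LYP/6-31G(d)//B3LYP-D3(BJ)/def2-SVP in the gas phase. The remaining one comes out with a barrier that comes to 16.9 kcal/mol in electronic energy above the separated molecules at ωB97X-D/def2-TZVP//B3LYP-D3(BJ)/def2-SVP in the gas phase.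

Now the reaction energies, with the levels in the same sequence again. The calculation starts from a reaction energy that comes to -37.7 kcal/mol in electronic energy between the separate, relaxed molecules of the two sides at B3LYP-D3(BJ)/def2-SVP in the gas phase. Next on the list stands a reaction energy that comes to -35.7 kcal/mol in electronic energy between the separate, relaxed molecules of the two sides at B3LYP-D3(BJ)/6-31G(d)//B3LYP-D3(BJ)/def2-SVP in the gas phase. The single point after that has a reaction energy that comes to -21.6 kcal/mol in electronic energy between the separate, relaxed molecules of the two sides at B3LYP/6-31G(d)//B3LYP-D3(BJ)/def2-SVP in the gas phase. Closing the list is a reaction energy that comes to -35.4 kcal/mol in electronic energy between the separate, relaxed molecules of the two sides at ωB97X-D/def2-TZVP//B3LYP-D3(BJ)/def2-SVP in the gas phase.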